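Take the two molecules on the left of this scheme, and read the drawing with me: `O=C1CC[N+:2](=[CH2:8])[N-:9]1.Clc1ccc([C:7]#[CH:6])cc1>>O=C1CC[N:2]2[CH2:8][C:7](c3ccc(Cl)cc3)=[CH:6][N:9]12`. The molecule with the ring is a ring of five atoms with a carbonyl group in it. Look at N2: it carries the formal positive charge, and outside the ring it holds a methylene end, C8, by a double bond. Its neighbour N9 carries the formal negative charge and is bonded directly to the carbonyl carbon. Two ring methylene groups link that carbon back to N2. Now look at the other molecule. It is a terminal alkyne: C6 carries a hydrogen, and C7 carries the para-chlorophenyl group.

The step drawn here, read from left to right, is a 1,3-dipolar cycloaddition of an azomethine imine to an alkyne.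

Compare the two sides of the scheme and you can name the changes. C8-C7 forms and N9-C6 forms, in the same step. So the carbon bearing the para-chlorophenyl group meets the methylene end, and the carbon bearing the hydrogen meets the negatively charged nitrogen. C8-N2 drops to a single bond, and C7-C6 drops to a double bond. In the product as drawn, N2 and N9 each stand in two rings, and those two rings share both atoms.

The path runs in one stage. You need two conventions for everything that comes next. The bond orders are of Wiberg's kind, in the IAO basis. Unless something else is named, barriers are counted from the complex of the two partners and given in electronic energy, in the gas phase, at B3LYP-D3(BJ)/def2-SVP.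

Where does the transition state lie? The transition state comes at 39% of the stretch of the path in which the bonds change. How far have the two forming bonds come at that point? The two forming bonds have made 30% of their change in bond order at the transition state, on average: by that measure (under 40% early, over 60% late) it is early; where it lies on the way, in per cent of the stretch, is another measure. How high is the climb to it? The calculation finds a barrier of 17.9 kcal/mol at B3LYP-D3(BJ)/def2-SVP in the gas phase, in electronic energy, above the complex of the two partners. Beside it stands a barrier of 19.5 kcal/mol at ωB97M-V/def2-TZVP//B3LYP-D3(BJ)/def2-SVP in the gas phase, in electronic energy, above the complex of the two partners.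

Now watch C8-C7 and N9-C6: 50% into the stretch of the path in which the bonds change, the electronic energy at B3LYP-D3(BJ)/def2-SVP in the gas phase stands at 15.7 kcal/mol above the complex of the two partners; C8-C7 is 2.11 Å long (bond order 0.47), N9-C6 is 2.00 Å long (0.49). Then C8-C7 and N9-C6 once more: 97% into that stretch the energy stands at -31.5 kcal/mol; C8-C7 is 1.55 Å long (bond order 0.96), N9-C6 is 1.46 Å long (1.03). From the point at 97% of that stretch the energy has 19.7 kcal/mol yet to fall to the minimum at the product end of the path. For the whole step the calculation gives a reaction energy of -51.2 kcal/mol at B3LYP-D3(BJ)/def2-SVP in the gas phase, in electronic energy, between the minima at the two ends of the path.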